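`CO[C:5]1=[CH:4][CH:6]=[CH:1]CC1.C[C:2]#[C:8]C#N`

The ring in which the bonds change has six atoms, C5, C4, C6 and C1 of the diene and C2 and C8 of the alkyne, in the reaction `CO[C:5]1=[CH:4][CH:6]=[CH:1]CC1.C[C:2]#[C:8]C#N>>CO[C@@:5]12CC[C@@H:1]([CH:6]=[CH:4]1)[C:8](C#N)=[C:2]2C`. C5 bears the methoxy group, C2 the methyl group and C8 the cyano group. As drawn, from left to right, this step is a Diels-Alder reaction with an alkyne as the dienophile. Two new bonds form, C5-C2 and C1-C8. C4-C6 rises to a double bond, C5-C4 and C6-C1 drop to single bonds, and C2-C8 goes from a triple to a double bond. One saddle point lies on this path, yet its barrier can be quoted as several numbers. How high is it? What value does it take in each kind of energy, at each level of theory and in each medium?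

The level here is ωB97M-V/def2-TZVP//B3LYP-D3(BJ)/def2-SVP in the gas phase and the kind of energy electronic energy, save where another is named; a barrier is measured from the separated molecules. For this step the calculation finds a 21.9 kcal/mol barrier in electronic energy above the separated molecules at ωB97M-V/def2-TZVP//B3LYP-D3(BJ)/def2-SVP in the gas phase. Zero-point energy comes in next, and the barrier becomes a 23.1 kcal/mol barrier in electronic energy with zero-point energy above the separated molecules at ωB97M-V/def2-TZVP//B3LYP-D3(BJ)/def2-SVP in the gas phase. Seen as a shift, at B3LYP-D3(BJ)/def2-SVP in the gas phase, electronic energy with zero-point energy in place of electronic energy raises the barrier, counted from the separated molecules, by 1.2 kcal/mol. The step to enthalpy brings a 22.6 kcal/mol barrier in enthalpy above the separated molecules at ωB97M-V/def2-TZVP//B3LYP-D3(BJ)/def2-SVP in the gas phase. As a shift, at B3LYP-D3(BJ)/def2-SVP in the gas phase, enthalpy in place of electronic energy moves the barrier, counted from the separated molecules, by 0.7 kcal/mol, which counts as about the same. Free energy in the harmonic treatment stands at a 35.3 kcal/mol barrier in free energy (harmonic, 1 atm) above the separated molecules at ωB97M-V/def2-TZVP//B3LYP-D3(BJ)/def2-SVP in the gas phase. The corresponding shift is a clause of its own: at B3LYP-D3(BJ)/def2-SVP in the gas phase, free energy (harmonic, 1 atm) in place of electronic energy raises the barrier, counted from the separated molecules, by 13.4 kcal/mol.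

In the treatment of low modes after Grimme, the entropy of each vibration lies between that of a harmonic oscillator and that of a free rotor, closer to the rotor the softer the vibration, while zero-point energy and enthalpy stay harmonic. This treatment gives a 35.7 kcal/mol barrier in free energy (low modes after Grimme, 1 atm) above the separated molecules at ωB97M-V/def2-TZVP//B3LYP-D3(BJ)/def2-SVP in the gas phase. The standard state is the remaining choice. The harmonic treatment with the new standard state comes to a 33.5 kcal/mol barrier in free energy (harmonic, 1 M) above the separated molecules at ωB97M-V/def2-TZVP//B3LYP-D3(BJ)/def2-SVP in the gas phase. The treatment of low modes with that standard state comes to a 33.8 kcal/mol barrier in free energy (low modes after Grimme, 1 M) above the separated molecules at ωB97M-V/def2-TZVP//B3LYP-D3(BJ)/def2-SVP in the gas phase.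

The geometries can also stay fixed while the level of theory changes. In that comparison, one set of structures, the saddle point and the minima on both sides as optimised at B3LYP-D3(BJ)/def2-SVP, gives a barrier in electronic energy above the separated molecules in the gas phase of 16.4 kcal/mol at B3LYP-D3(BJ)/def2-SVP, 26.7 kcal/mol at B3LYP/6-31G(d), 20.3 kcal/mol at M06-2X/6-311+G(d,p), 19.0 kcal/mol at M06-2X/6-31G(d) and 21.9 kcal/mol at ωB97M-V/def2-TZVP. Against the level of the geometries, in electronic energy in the gas phase, the change from B3LYP-D3(BJ)/def2-SVP to B3LYP/6-31G(d)//B3LYP-D3(BJ)/def2-SVP raises the barrier, counted from the separated molecules, by 10.3 kcal/mol. For a second level, in electronic energy in the gas phase, the change from B3LYP-D3(BJ)/def2-SVP to M06-2X/6-311+G(d,p)//B3LYP-D3(BJ)/def2-SVP raises the barrier, counted from the separated molecules, by 3.9 kcal/mol. For a third, in electronic energy in the gas phase, the change from B3LYP-D3(BJ)/def2-SVP to M06-2X/6-31G(d)//B3LYP-D3(BJ)/def2-SVP raises the barrier, counted from the separated molecules, by 2.6 kcal/mol.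

A continuum solvent is the last variation. With one solvent, at B3LYP-D3(BJ)/def2-SVP, in electronic energy, a conductor-like polarizable continuum model of acetonitrile in place of the gas phase moves the barrier, counted from the separated molecules, by 0.0 kcal/mol, which counts as about the same. Under the second model of that solvent, at B3LYP-D3(BJ)/def2-SVP, in electronic energy, the SMD (solvation model based on density) continuum model of acetonitrile in place of the gas phase moves the barrier, counted from the separated molecules, by 0.8 kcal/mol, which counts as about the same. With the other solvent, at B3LYP-D3(BJ)/def2-SVP, in electronic energy, a conductor-like polarizable continuum model of toluene in place of the gas phase moves the barrier, counted from the separated molecules, by 0.0 kcal/mol, which counts as about the same. Under its second model, at B3LYP-D3(BJ)/def2-SVP, in electronic energy, the SMD (solvation model based on density) continuum model of toluene in place of the gas phase raises the barrier, counted from the separated molecules, by 1.5 kcal/mol.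

The step ends with a reaction energy in electronic energy between the minima at the two ends of the path at ωB97M-V/def2-TZVP//B3LYP-D3(BJ)/def2-SVP in the gas phase that comes to -41.8 kcal/mol. The same path shows a reaction energy in electronic energy between the minima at the two ends of the path at B3LYP-D3(BJ)/def2-SVP in the gas phase that comes to -36.4 kcal/mol.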